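In `O=[S@@:9]1[CH2:8][C:5](C(F)F)=[CH:6][CH2:4][O:1]1>>O=[S:9]=[O:1].FC(F)[C:5](=[CH2:8])[CH:6]=[CH2:4]`, the difluoromethyl group sits on C5, and C5 is one end of the ring's carbon-carbon double bond C5-C6; C8 and C4 are methylene carbons, and S9 carries an oxygen outside the ring. The step drawn here, read from left to right, is a retro-hetero-Diels-Alder loss of sulfur dioxide from a sultine to a diene. The left side is one molecule, `O=[S@@:9]1[CH2:8][C:5](C(F)F)=[CH:6][CH2:4][O:1]1`, a six-membered ring that runs S9, O1, C4, C6, C5, C8 and back to S9. As drawn, S9 is a stereocentre, with O1, C8 and the doubly bonded oxygen around it. The right side is two separate molecules: sulfur dioxide, `O=[S:9]=[O:1]`, and the open-chain diene `[CH2:4]=[CH:6][C:5](=[CH2:8])C(F)F`. C8-S9 breaks and C4-O1 breaks, and the ring opens at both places. O1-S9 rises to a double bond, and S9 in sulfur dioxide is no stereocentre. C8-C5 rises to a double bond, with C8 as one methylene end of the diene. C6-C4 rises to a double bond, with C4 as the other methylene end. C5-C6 drops to a single bond between the two inner carbons of the diene, and C5 is the inner carbon with the difluoromethyl group. No pair of atoms that stands apart on the left is bonded on the right. One set of geometries, optimised at B3LYP-D3(BJ)/def2-SVP, serves both levels; each reaction energy is taken between the separate, relaxed molecules of the two sides; the energies are electronic, in the gas phase. From B3LYP-D3(BJ)/def2-SVP to ωB97M-V/def2-TZVP this step's reaction energy goes from 16.9 kcal/mol to 11.4 kcal/mol; that is a shift of -5.5 kcal/mol. Among the 326 steps counted for this class, the shift has its median at -5.8 kcal/mol; -6.9 kcal/mol to -4.1 kcal/mol holds eight of ten; this step is among those counted and lies inside that span. Given a further step of the class, the class's rule gives its reaction energy at ωB97M-V/def2-TZVP as the one at B3LYP-D3(BJ)/def2-SVP less 5.8 kcal/mol; the margin is 1.7 kcal/mol, as far as that span reaches from the median; the margin tells how well the one level can stand in for the other in this class, not how accurate either is. Applied to this step, the rule turns 16.9 kcal/mol into 11.1 kcal/mol (less 5.8 kcal/mol); at ωB97M-V/def2-TZVP the calculation gives 11.4 kcal/mol; 0.3 kcal/mol apart, inside the margin.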